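In `Brc1ccc([CH2:1][OH:5])cc1.C[C:9](C(F)(F)F)=[O:7]>>Brc1ccc([CH:1]=[O:5])cc1.C[C@@H:9](C(F)(F)F)[OH:7]`, H1-C9 forms, H5-O7 forms, H1-C1 breaks and O5-H5 breaks. The step drawn here, read from left to right, is an uncatalysed transfer of two hydrogens from an alcohol to a carbonyl group.

The alcohol on the left is `[OH:5][CH2:1]c1ccc(Br)cc1`. Its carbinol carbon C1 is a methylene carbon: it carries H1, one further hydrogen, the oxygen O5 and a benzene ring, and O5 in turn carries H5. So the two hydrogens that move sit on neighbouring atoms of the alcohol, one on carbon and one on oxygen. A bromine atom stands on the ring, para to the ring carbon that bears C1, and is separated from the reacting atoms by the ring.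

The partner on the left is the ketone `C[C:9](=[O:7])C(F)(F)F`. Its carbonyl carbon C9 is double-bonded to the oxygen O7 and carries two groups: a methyl group and a trifluoromethyl group. The three fluorine atoms therefore sit on the carbon next to C9, and O7 carries nothing but C9 at the start.

Each hydrogen finds a partner of its own kind of atom. H1 moves from the carbon C1 to the carbon C9, and H5 moves from the oxygen O5 to the oxygen O7. Both travel from the alcohol to the ketone, in the same step.

The two carbon-oxygen bonds answer to these moves. C1-O5 rises to a double bond, and C9-O7 drops to a single bond. At the alcohol's end, C1 keeps its one further hydrogen and its ring, and the bromine stays where it is, which gives the aldehyde `[O:5]=[CH:1]c1ccc(Br)cc1`. At the ketone's end, C9 now carries four different groups: the methyl group, the trifluoromethyl group, the former H1 and O7, and O7 carries the former H5. That product is the secondary alcohol `C[C@H:9]([OH:7])C(F)(F)F`, drawn with a defined configuration at C9.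

Energies are electronic, at B3LYP-D3(BJ)/def2-SVP in the gas phase, counted from the complex of the two partners; how far a bond has come means the share made of its change in Wiberg bond order between the path's two ends. 27.5 kcal/mol is the barrier, -9.9 kcal/mol the reaction energy. The saddle point in numbers: H1-C9 1.34 Å (bond order 0.46), H5-O7 1.28 Å (bond order 0.36), H1-C1 1.36 Å (bond order 0.45) and O5-H5 1.12 Å (bond order 0.52). The 40 steps of its class, computed alike, have a median of 51% for how far the four forming and breaking bonds have come at the saddle point, and eight of ten lie between 47% and 54%; here it is 47% on the mean: this step lies at the lower edge of that span, within a point of its end. These steps split at their median reaction energy, +5.8 kcal/mol: the less uphill half has its saddle points at a median of 50%, the other half at 53%: in this class the bonds have come less far at the saddle points of the less uphill steps; this step is of the less uphill half. Over 116 classes computed alike the classes' saddle points lie at a median of 27% in the most downhill third of the classes, by their median reaction energies (-107.7 kcal/mol to -31.9 kcal/mol), of 40% in the middle third and of 51% in the third at the uphill end (-6.0 kcal/mol to +37.8 kcal/mol); this step's class, at +5.8 kcal/mol, stands in the last third; for related steps textbooks know this direction, the more downhill the earlier the saddle point, as the Hammond postulate. On a next step of this step's class allow for 4 points to either side of the class's median: eight of ten or more of its steps lie within that; less far the less uphill that next step is.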